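`C/[CH:5]=[CH:1]/[CH2:7][SiH2:8]c1ccc([N+](=O)[O-])cc1`

The bonds to make and break both sit on Si8: in `C/[CH:5]=[CH:1]/[CH2:7][SiH2:8]c1ccc([N+](=O)[O-])cc1>>C[C@H:5]([CH:1]=[CH2:7])[SiH2:8]c1ccc([N+](=O)[O-])cc1`, Si8-C5 forms and Si8-C7 breaks. Within the carbon chain, C7-C1 rises to a double bond and C1-C5 drops to a single bond. The silicon starts on one end of a three-carbon unit and finishes on the other.

Now swap one group. In `C/[CH:5]=[CH:1]/[CH2:7][SiH2:8]C[Si](C)(C)C` the chain is unchanged, and the group on Si8 is (trimethylsilyl)methyl where `C/[CH:5]=[CH:1]/[CH2:7][SiH2:8]c1ccc([N+](=O)[O-])cc1` carries 4-nitrophenyl. That group sits directly on Si8, the atom where a bond forms and a bond breaks. Nothing else in the two molecules differs.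

When I change one group on a substrate, I want to know what moved, and I go through the list in order. What does the swap do to the height of the barrier? At the transition state, how long is each of the two bonds at Si8, and which has come further? Where does the step end?

Energies come with a convention: barriers are counted from the reactant at its lowest located minimum; unless something else is named they are given in electronic energy, in the gas phase, at ωB97M-V/def2-TZVP//B3LYP-D3(BJ)/def2-SVP. In the calculation, from the 4-nitrophenyl member to the (trimethylsilyl)methyl member the barrier in electronic energy above the reactant at its lowest located minimum at ωB97M-V/def2-TZVP//B3LYP-D3(BJ)/def2-SVP in the gas phase goes up by 1.9 kcal/mol, from 46.0 kcal/mol to 47.9 kcal/mol.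

Next come the two transition states, one bond at a time. The charges are IAO charges and the bond orders are of Wiberg's kind, in the IAO basis, at B3LYP-D3(BJ)/def2-SVP. The new bond comes up for inspection now: how long is Si8-C5 in each member? Si8-C5 at the transition state of the (trimethylsilyl)methyl member, 2.33 Å, is longer than that bond at the transition state of the 4-nitrophenyl member, 2.28 Å. Then the bond that breaks, and the charges on the reacting atoms: the two members are about the same in the Si8-C7 distance, the charge on Si8, the charge on C7 and the charge on C5, all at the transition state.

Inside each member, which of the two bonds at Si8 has come further? At the transition state of the 4-nitrophenyl member, Si8-C5 is less advanced than Si8-C7. At the transition state of the (trimethylsilyl)methyl member, Si8-C5 is less advanced than Si8-C7. How do the two distances at Si8 stand within each structure? Si8-C7 at the transition state of the 4-nitrophenyl member, 2.33 Å, is longer than Si8-C5, 2.28 Å. Si8-C5 at the transition state of the (trimethylsilyl)methyl member, 2.33 Å, and Si8-C7, 2.33 Å, are about the same.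

Where along the path does the saddle point stand? The transition state is central in both members.

What does the far end of the step come to, with the silicon on C5 and a double bond at C7-C1? The reaction energy in electronic energy between the separate, relaxed molecules of the two sides at ωB97M-V/def2-TZVP//B3LYP-D3(BJ)/def2-SVP in the gas phase for the 4-nitrophenyl member, 3.5 kcal/mol, and that for the (trimethylsilyl)methyl member, 2.7 kcal/mol, are about the same.

Last comes a second reading of the two barriers: the barrier in electronic energy above the reactant at its lowest located minimum at B3LYP-D3(BJ)/def2-SVP in the gas phase for the (trimethylsilyl)methyl member, 50.6 kcal/mol, is higher than that for the 4-nitrophenyl member, 48.8 kcal/mol.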